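The bonds of this step change in one ring, the four-membered lactam ring of the reactant in `C[CH:6]1[NH:2][C:3](=O)[CH:4]1O>>C/[CH:6]=[CH:4]/O.O=[C:3]=[NH:2]`. What changes in this step is this: a carbon-carbon bond breaks, a carbon-nitrogen bond breaks, a carbon-carbon single bond becomes a double bond and a carbon-nitrogen single bond becomes a double bond; the class of this step holds steps that start from one molecule, taken from two public data sets and computed anew, that share one pattern of such changes with it. Membership goes by the changing bonds and by which of them share an atom, not by what else the molecule bears; the largest member has 9 non-hydrogen atoms.

The reactant `C[CH:6]1[NH:2][C:3](=O)[CH:4]1O` is one neutral molecule, a four-membered cyclic amide. Its ring contains the nitrogen N2, the carbonyl carbon C3 and the two saturated carbons C4 and C6. N2 bears one hydrogen and is bonded to C3 and C6. C4 bears a hydroxyl group and one hydrogen, and C6 bears a methyl group and one hydrogen. The amide link N2-C3 is one side of the ring, and C4-C6 is the side across from it. The two remaining sides are the bonds that are lost: C4-C3 breaks, and C6-N2 breaks in the same step. One ring therefore gives two separate molecules, and each keeps one of the two opposite sides. C4-C6 rises to a double bond in the enol `C/[CH:6]=[CH:4]/O`, where C4 bears the hydroxyl group and C6 the methyl group, drawn trans across the new double bond. N2-C3 rises to a double bond in isocyanic acid, `[NH:2]=[C:3]=O`, where C3 now has a double bond to each of its two neighbours and N2 keeps its hydrogen.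

The two barriers are taken from the minimum at the reactant end of the path; one level serves throughout, B3LYP-D3(BJ)/def2-SVP, for geometries and harmonic frequencies too; free energies are for an ideal gas at 1 atm, 298.15 K; in this class one molecule passes through the saddle point. Zero-point energy, thermal enthalpy and entropy all change on the way up; the first two changes, and minus the temperature times the third, make the electronic barrier a free energy of activation. This step has an electronic barrier of 45.1 kcal/mol; in free energy it stands at 42.8 kcal/mol: a correction of -2.3 kcal/mol. Counted over 77 of the class's steps, the correction has a median of -3.5 kcal/mol; the middle four fifths reach from -4.7 kcal/mol to -2.2 kcal/mol; the step told here lies inside that range. On a further step of the class take 3.5 kcal/mol off the electronic barrier and keep a margin of 1.3 kcal/mol: that held in at least four of five counted steps. Here: 41.6 kcal/mol with the median correction, 42.8 kcal/mol by the calculation: 1.2 kcal/mol apart, inside the margin.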